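`CS[C:8](=[S:4])[O:9][CH2:1][CH2:2]c1ncco1`

New bond H2-S4, lost bonds H2-C2 and C1-O9, all read off the drawing: `CS[C:8](=[S:4])[O:9][CH2:1][CH2:2]c1ncco1>>CS[C:8]([SH:4])=[O:9].c1coc([CH:2]=[CH2:1])n1`. The step drawn here, read from left to right, is a Chugaev elimination.

Left side: one molecule, `CS[C:8](=[S:4])[O:9][CH2:1][CH2:2]c1ncco1`, a dithiocarbonate ester. Its thiocarbonyl carbon C8 is double-bonded to S4 and tied through O9 to a two-carbon chain. C1 is the methylene carbon on O9. C2 is the next carbon along, also a methylene, and it bears H2 and an oxazole ring, attached through the ring carbon that lies between the ring nitrogen and the ring oxygen. Note for later: the hydrogen taken is one of the two on C2, and the sulfur taking it is the thione sulfur S4, not the methylthio sulfur on C8.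

Right side: two molecules. One is `[CH2:1]=[CH:2]c1ncco1`, a vinyl oxazole: the chain carbons are free of O9, and C2-C1 rises to a double bond. The other is `CS[C:8](=[O:9])[SH:4]`, what remains of the ester end: O9-C8 rises to a double bond, C8-S4 drops to a single bond, and S4 ends as a thiol sulfur carrying the former H2. At the transition state the reacting atoms form a ring of six: H2, S4, C8, O9, C1 and C2.

Throughout this class one molecule becomes two; for both reaction energies the reactant side's energy is taken off the product side's: a difference between the separate, relaxed molecules of the two sides; everything here is at B3LYP-D3(BJ)/def2-SVP in the gas phase, the geometries and harmonic frequencies too. For this step the calculation gives a reaction energy of 12.8 kcal/mol in electronic energy and of 7.5 kcal/mol with zero-point energy: its correction is -5.3 kcal/mol. Every vibration keeps some energy even at absolute zero, its zero-point energy; one molecule ends as two, so some vibrations have turned into free motion, and the product side holds less zero-point energy. Leaving the class aside and counting all 8,144 computed steps in which one molecule becomes two, none larger than 24 non-hydrogen atoms, the median of the corrections is -3.8 kcal/mol and four in five fall between -5.0 kcal/mol and -2.4 kcal/mol; without a class to go by, the estimate is the electronic reaction energy less 3.8 kcal/mol, give or take 1.4 kcal/mol. Within the class, over 152 counted steps, the correction has its median at -5.0 kcal/mol; -5.5 kcal/mol to -4.5 kcal/mol holds four of five; the step told here stands inside that range. The class's rule gives a further step's reaction energy with zero-point energy as its electronic reaction energy less 5.0 kcal/mol, give or take 0.5 kcal/mol, as far as that range reaches from the median; what the margin covers is the correction's spread, not the error of a reaction energy. On this step the coarser rule gives 9.0 kcal/mol against 7.5 kcal/mol computed: 1.5 kcal/mol apart, outside the coarser rule's margin of 1.4 kcal/mol. With the class's median instead, 12.8 kcal/mol less 5.0 kcal/mol makes 7.8 kcal/mol, 0.3 kcal/mol away from the computed 7.5 kcal/mol, inside the class's margin of 0.5 kcal/mol; on this step the class's rule is the closer of the two.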